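The step `CC[C:2](=[O:5])[CH-:6][N+:3]#[C:7]C1CCC1>>CC[c:2]1[o:5][c:7](C2CCC2)[n:3][cH:6]1` calls for one new bond, C7-O5, and no bond has to break. The step drawn here, read from left to right, is a ring closure of a C-acyl nitrile ylide to an oxazole. In the reactant, C2 carries the ethyl group and a double bond to O5. C6 carries one hydrogen and the negative formal charge, and it links C2 to N3. N3 carries the positive formal charge and a triple bond to C7, and C7 bears the cyclobutyl group. The five atoms O5, C2, C6, N3 and C7 thus form an open chain, and joining its two ends gives the five-membered ring of `CC[c:2]1[cH:6][n:3][c:7](C2CCC2)[o:5]1`, in which neither formal charge remains. In the same step C2-O5 drops to a single bond, C6-C2 rises to a double bond, and C7-N3, triple in the reactant, becomes a ring bond. The ethyl and cyclobutyl groups come through unchanged.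

The saddle point and the minima on both sides were optimised at B3LYP-D3(BJ)/def2-SVP, and every other level named here is a single point on those structures. Two questions are open. How high is the barrier to this closure, and what reaction energy goes with it? And how far does each number differ from one level to the next?

The level is B3LYP-D3(BJ)/def2-SVP in the gas phase, the energies are given in electronic energy and a barrier is counted from the reactant at its lowest located minimum, unless something else is named. For the closure the calculation gives a barrier that comes to 3.6 kcal/mol above the reactant at its lowest located minimum, in electronic energy at B3LYP-D3(BJ)/def2-SVP in the gas phase. The step as a whole carries a reaction energy of -38.5 kcal/mol between the reactant and the product, each at its lowest located minimum, in electronic energy at B3LYP-D3(BJ)/def2-SVP in the gas phase.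

The first single point exchanges the basis set alone and yields a barrier that comes to 3.1 kcal/mol above the reactant at its lowest located minimum, in electronic energy at B3LYP-D3(BJ)/6-31G(d)//B3LYP-D3(BJ)/def2-SVP in the gas phase. With it comes a reaction energy of -40.2 kcal/mol between the reactant and the product, each at its lowest located minimum, in electronic energy at B3LYP-D3(BJ)/6-31G(d)//B3LYP-D3(BJ)/def2-SVP in the gas phase. How large is the shift in the barrier? Here, set against B3LYP-D3(BJ)/def2-SVP, B3LYP-D3(BJ)/6-31G(d)//B3LYP-D3(BJ)/def2-SVP moves the barrier, counted from the reactant at its lowest located minimum, by 0.5 kcal/mol: the two values count as about the same; both barriers are in electronic energy in the gas phase.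

The next level keeps the basis set of the optimisation and exchanges the functional, which yields a barrier that comes to 3.3 kcal/mol above the reactant at its lowest located minimum, in electronic energy at ωB97X-D/def2-SVP//B3LYP-D3(BJ)/def2-SVP in the gas phase. The closure then carries a reaction energy of -45.9 kcal/mol between the reactant and the product, each at its lowest located minimum, in electronic energy at ωB97X-D/def2-SVP//B3LYP-D3(BJ)/def2-SVP in the gas phase. And the shift in the barrier? In this case, set against B3LYP-D3(BJ)/def2-SVP, ωB97X-D/def2-SVP//B3LYP-D3(BJ)/def2-SVP moves the barrier, counted from the reactant at its lowest located minimum, by 0.3 kcal/mol: the two values count as about the same; both barriers are in electronic energy in the gas phase.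

That functional is then paired with a triple-zeta basis set, and the closure has a barrier that comes to 2.7 kcal/mol above the reactant at its lowest located minimum, in electronic energy at ωB97X-D/def2-TZVP//B3LYP-D3(BJ)/def2-SVP in the gas phase. Beside it stands a reaction energy of -44.5 kcal/mol between the reactant and the product, each at its lowest located minimum, in electronic energy at ωB97X-D/def2-TZVP//B3LYP-D3(BJ)/def2-SVP in the gas phase. What is the shift this time? For this pair, set against B3LYP-D3(BJ)/def2-SVP, ωB97X-D/def2-TZVP//B3LYP-D3(BJ)/def2-SVP moves the barrier, counted from the reactant at its lowest located minimum, by 0.9 kcal/mol: the two values count as about the same; both barriers are in electronic energy in the gas phase.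

The remaining level brings a third functional with that same basis set and returns a barrier that comes to 2.4 kcal/mol above the reactant at its lowest located minimum, in electronic energy at PBE0-D3(BJ)/def2-TZVP//B3LYP-D3(BJ)/def2-SVP in the gas phase. The ring closure here carries a reaction energy of -44.2 kcal/mol between the reactant and the product, each at its lowest located minimum, in electronic energy at PBE0-D3(BJ)/def2-TZVP//B3LYP-D3(BJ)/def2-SVP in the gas phase. One shift is still open, and for this level, set against B3LYP-D3(BJ)/def2-SVP, PBE0-D3(BJ)/def2-TZVP//B3LYP-D3(BJ)/def2-SVP lowers the barrier, counted from the reactant at its lowest located minimum, by 1.2 kcal/mol; both barriers are in electronic energy in the gas phase.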